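What can be read off the drawing before any number is asked for? The reactant `OCC1(CO)[CH2:7][O:6]1` is a three-membered ring of one oxygen and two carbons. One ring carbon carries two hydroxymethyl groups and no hydrogen. The other ring carbon is C7, a methylene group bonded to the ring oxygen O6 and to the hydrogens H7a and H7b. With labels the step is `OCC1(CO)[O:6][CH2:7]1>>[H][H].OCC1(CO)[O+:6]=[C-:7]1`. C7-H7b breaks, C7-H7a breaks, and H7b-H7a forms, so both hydrogens depart from one carbon as dihydrogen. The three reacting atoms C7, H7a and H7b form a ring of three at the transition state. The ring product `OCC1(CO)[C-:7]=[O+:6]1` is drawn with a formal negative charge on C7 and a formal positive charge on O6.

What would one expect from this alone? The forecaster reasoned that two carbon-hydrogen bonds are given up for a single bond between the hydrogens and a divalent carbon held in a small ring. It expected a costly step, with the barrier somewhat above that cost. The forecaster reasoned that so costly a step should have a product-like, late transition state. It expected the carbon-hydrogen bonds to lengthen while the hydrogens swing toward each other, so that C7-H7a would change before H7b-H7a. The forecaster pictured one three-centre motion over one saddle, and it expected a single stage.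

Two conventions have to be fixed before any of this can be checked. On energies, what follows is electronic energy at B3LYP-D3(BJ)/def2-SVP in the gas phase wherever nothing else is named, with each barrier counted from the minimum at the reactant end of the path. On bonding, bond orders are Wiberg bond orders in the IAO basis.

Where is the top of the path, and where do the three reacting atoms stand there? According to the calculation, 33% into the stretch of the path in which the bonds change, the electronic energy at B3LYP-D3(BJ)/def2-SVP in the gas phase stands at 95.1 kcal/mol above the minimum at the reactant end of the path; H7b-H7a is 0.95 Å long (bond order 0.32), C7-H7b is 1.63 Å long (0.54), C7-H7a is 1.22 Å long (0.60). For the step the calculation gives a 95.1 kcal/mol barrier in electronic energy above the minimum at the reactant end of the path at B3LYP-D3(BJ)/def2-SVP in the gas phase. A second functional on the same geometry gives a 96.5 kcal/mol barrier in electronic energy above the minimum at the reactant end of the path at ωB97M-V/def2-TZVP//B3LYP-D3(BJ)/def2-SVP in the gas phase. On the height, the blind forecast of 90.0 kcal/mol for the barrier in electronic energy above the minimum at the reactant end of the path at B3LYP-D3(BJ)/def2-SVP in the gas phase came out 5.1 kcal/mol too low.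

How far along is the saddle, judged by the bonds themselves? On that question, the blind forecast that the transition state would be late does not hold: judged by how far the bond changes have come, the transition state is early.

Do the bonds change one by one? The calculation finds that C7-H7a and H7b-H7a are about equally far along at the transition state. On the sequence, the blind forecast that C7-H7a would change before H7b-H7a along the path stays open: the calculation does not settle it.

What remains to be looked at is the product end, where the distances from C7 to each hydrogen and the distance between the hydrogens tell whether dihydrogen has separated. According to the calculation, 97% into the stretch of the path in which the bonds change, the electronic energy at B3LYP-D3(BJ)/def2-SVP in the gas phase stands at 82.1 kcal/mol above the minimum at the reactant end of the path; H7b-H7a is 0.77 Å long (bond order 0.93), C7-H7b is 2.54 Å long (0.05), C7-H7a is 2.08 Å long (0.06).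

Is there any pause between these two points of the path? On the shape of the path, the blind forecast that the path would run in one stage holds: the path has a single stage.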